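For `COC(=O)C[N+:3]([BH-:5](C)C)=[C:9](C)C>>COC(=O)C[N:3]([B:5](C)C)[CH:9](C)C`, with H5-C9 to be made and B5-H5 to be broken, how does the barrier of this step stand between two kinds of calculation, and what is to be allowed for on a next step of its class?

As drawn, from left to right, this step is a hydride shift from boron to carbon in the Lewis adduct of a borane and an imine. The step starts from the Lewis adduct of the borane and the imine, and the B-N bond stays; the saddle point and the path are computed here for that adduct alone, in the gas phase.

In the reactant, B5 has four bonds, to two methyl groups, H5 and N3, and carries the formal negative charge. N3 carries the formal positive charge. Beside B5 it bears a methylene group that leads to a methyl ester, and it is double-bonded to C9. C9 bears two methyl groups and has no hydrogen. Across the step B5-H5 breaks, H5-C9 forms, and C9-N3 drops to a single bond. In the product C9 bears the former H5, two methyl groups and N3, which makes an isopropyl group on N3. B5 now has three bonds, to two methyl groups and N3, and both formal charges are gone.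

Both barriers are electronic energies in the gas phase, counted from the reactant at its lowest located minimum, on geometries from B3LYP-D3(BJ)/def2-SVP. This step's barrier is 24.3 kcal/mol at B3LYP/def2-SVP and 24.4 kcal/mol at B3LYP-D3(BJ)/def2-SVP: it moves by +0.1 kcal/mol. Among the 108 steps of its class computed alike the median move is 0.0 kcal/mol; between -0.5 kcal/mol and +0.6 kcal/mol lie eight of ten: this step lies inside that span. Little comes from the class's median move, 0.0 kcal/mol, so look to the allowance; for a next step of this class computed alike, add the class's median to its barrier at B3LYP/def2-SVP and allow 0.6 kcal/mol either way for the barrier at B3LYP-D3(BJ)/def2-SVP: of the steps counted, eight of ten or more bear that out. With nothing added this step's barriers at B3LYP/def2-SVP and at B3LYP-D3(BJ)/def2-SVP lie 0.1 kcal/mol apart; the class's median added gives a sum of 24.3 kcal/mol, 0.1 kcal/mol away: within the allowance. This step is one of the 108 steps counted.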